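In `CN1[CH:6]2[CH:4]=[CH:3][C:5]12N` a three-membered ring made of the methylated nitrogen, C5 and C6 shares one edge with a four-membered ring made of C5, C6, C4 and C3. The nitrogen carries a methyl group and is bonded to both C5 and C6. C5 bears an amino group in addition, while C6 bears a hydrogen. In the drawing, C3 and C4 are joined by a double bond. The product `Cn1[cH:6][cH:4][cH:3][c:5]1N` is a single five-membered ring with the same substituents on the same atoms. Reading the two drawings against each other, only one bond has to go: C5-C6 breaks, and this opens both small rings at once.

The forecaster reasoned that the opening would release a great amount of energy. It reasoned that the small rings vanish and that the product gains a cyclic conjugated system. From such a driving force the forecaster expected an early transition state, and the framework there should still be clearly bicyclic. The forecaster argued that the lone pairs of the amino group and of the ring nitrogen could support the breaking bond, which should make the climb easier. Against this the forecaster weighed an opening that it thought to be intrinsically difficult, and it expected a barrier of middling height. The forecaster also reasoned that only one bond breaks and that no intermediate could intervene, so the path should pass through a single transition state.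

Two conventions are needed for following the path. For energies, barriers are counted from the minimum at the reactant end of the path; unless something else is named they are given in electronic energy, in the gas phase, at B3LYP-D3(BJ)/def2-SVP. For the bonds, bond orders are Wiberg bond orders in the IAO basis.

The thing to watch along the path is the shared edge of the two rings. At the top of the profile the calculation gives the following state of that edge: at 62% of the stretch of the path in which the bonds change the electronic energy at B3LYP-D3(BJ)/def2-SVP in the gas phase is 14.0 kcal/mol above the minimum at the reactant end of the path, with C5-C6 at 1.85 Å (bond order 0.47). On the location of the saddle point, the transition state lies at 62% of the stretch of the path in which the bonds change. On its character: the blind forecast that the transition state would be early does not hold: judged by how far the bond changes have come, the transition state is central.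

Beyond the top the question is how much of the edge remains as the ring approaches its open form. Close to the end of the stretch, at 93% of the stretch of the path in which the bonds change the electronic energy at B3LYP-D3(BJ)/def2-SVP in the gas phase is 10.3 kcal/mol above the minimum at the reactant end of the path, with C5-C6 at 2.01 Å (bond order 0.20). On the shape of the path: the blind forecast that the path would run in one stage holds: the path runs in one stage.

What remains is the height of the climb. The calculation gives a barrier of 14.0 kcal/mol in electronic energy above the minimum at the reactant end of the path at B3LYP-D3(BJ)/def2-SVP in the gas phase. On the same geometries a second functional gives a barrier of 17.6 kcal/mol in electronic energy above the minimum at the reactant end of the path at ωB97M-V/def2-TZVP//B3LYP-D3(BJ)/def2-SVP in the gas phase. On the height: the blind forecast of 20.0 kcal/mol for the barrier in electronic energy above the minimum at the reactant end of the path at B3LYP-D3(BJ)/def2-SVP in the gas phase lies 6.0 kcal/mol over the calculated value.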